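`O=[C:6]1[CH2:9][CH:3]=[CH:1][C@H:4](C2CCCC2)[O:8]1>>O=[C:6]=[O:8].C1CCC(/[CH:4]=[CH:1]\[CH:3]=[CH2:9])C1`

`O=[C:6]1[CH2:9][CH:3]=[CH:1][C@H:4](c2ccc(C(F)(F)F)cc2)[O:8]1>>O=[C:6]=[O:8].FC(F)(F)c1ccc(/[CH:4]=[CH:1]\[CH:3]=[CH2:9])cc1`

As drawn, from left to right, either reaction is a retro-hetero-Diels-Alder loss of carbon dioxide from a 3,6-dihydro-2-pyranone to a diene.

The two reactants differ at one position: C4 bears a cyclopentyl ring in the cyclopentyl member, and a benzene ring with a trifluoromethyl group in the para position in the 4-(trifluoromethyl)phenyl member. Each reactant is a six-membered cyclic ester with one carbon-carbon double bond in the ring. In both members the carbonyl carbon C6 is bonded to the ring oxygen O8 and to the methylene carbon C9. C9 is bonded to C3, C3 is double-bonded to C1, C1 is bonded to C4, and C4 closes the ring to O8. C4 also carries one hydrogen and is the stereocentre.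

In both reactions two bonds break, C9-C6 and C4-O8, in the same step. O8-C6 rises to a double bond, and C6 leaves with its two oxygens as carbon dioxide. C9-C3 rises to a double bond. C3-C1 drops to a single bond. C1-C4 rises to a double bond. The chain C9, C3, C1, C4 remains as the diene, with C9 as its methylene end.

The changed group stands directly on C4, an atom that loses a bond in the reaction, and it stays there in the product. Its attachment is through a saturated ring carbon in the cyclopentyl member and through a benzene ring carbon in the 4-(trifluoromethyl)phenyl member, whose trifluoromethyl group lies further off, across that ring. The products are carbon dioxide, identical for both members, and the member's own diene, drawn cis about C1-C4.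

A gap is called only where it is larger than 1.0 kcal/mol; the zero of both barriers is the reactant at its lowest located minimum; every barrier below is an electronic energy in the gas phase; both levels are asked on one set of geometries, optimised at B3LYP-D3(BJ)/def2-SVP.

For the cyclopentyl member the barrier at B3LYP-D3(BJ)/def2-SVP is 43.4 kcal/mol, for the 4-(trifluoromethyl)phenyl member it is 38.0 kcal/mol: the two lie 5.4 kcal/mol apart, and the 4-(trifluoromethyl)phenyl member has the lower barrier.

At ωB97M-V/def2-TZVP one finds a barrier of 49.7 kcal/mol for the cyclopentyl member and of 45.9 kcal/mol for the 4-(trifluoromethyl)phenyl member; the gap is 3.8 kcal/mol, and the lower barrier is the 4-(trifluoromethyl)phenyl member's.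

From B3LYP-D3(BJ)/def2-SVP to ωB97M-V/def2-TZVP the cyclopentyl member's barrier moves by +6.3 kcal/mol and the 4-(trifluoromethyl)phenyl member's by +7.9 kcal/mol; the gap, the 4-(trifluoromethyl)phenyl member's barrier less the cyclopentyl member's, goes from -5.4 kcal/mol to -3.8 kcal/mol: a move of 1.6 kcal/mol.

Over 387 counted pairs, made of 306 reactions of this class, by size, the median move is 5.7 kcal/mol for a barrier and 0.6 kcal/mol for a gap, and eight gaps of ten move by 1.3 kcal/mol or less; where the gap is called at B3LYP-D3(BJ)/def2-SVP, in 267 pairs, the order holds at ωB97M-V/def2-TZVP in 226, turns in none and is too close to call in 41; this pair is among those counted.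

For a further pair of this class, the gap at ωB97M-V/def2-TZVP is usually found within 1.3 kcal/mol of the gap at B3LYP-D3(BJ)/def2-SVP; a barrier by itself moves by 5.7 kcal/mol in the median, at least twice as far as a gap (0.6 kcal/mol); these numbers leave aside how near either level comes to the truth.

Worked on this pair: a move of 1.6 kcal/mol, beyond the 1.3 kcal/mol that eight of ten keep; the order of the two holds, with the 4-(trifluoromethyl)phenyl member the lower at B3LYP-D3(BJ)/def2-SVP as at ωB97M-V/def2-TZVP.

How often such an estimate holds was counted on some computed cases of the class; for further cases it may hold less often.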